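What sits at the reacting atoms as drawn?

The reaction is `CC(=O)O[CH2:3][C:6]1([N+:5](C)(C)[O-:1])CCC1>>CC(=O)O[CH:3]=[C:6]1CCC1.C[N:5](C)[OH:1]`. C6 is a member of a four-membered carbon ring, and it carries N5, which bears two methyl groups and O1. N5 has a positive formal charge and O1 a negative one. C3 is the methylene carbon bonded to C6; it carries H3, a second hydrogen and the oxygen of an acetate ester.

As drawn, from left to right, this step is a Cope elimination.

Which bonds change between these atoms?

O1 takes H3 from C3: H3-O1 forms and H3-C3 breaks. C6-N5 breaks in the same step.

What is new in the two products?

In `CC(=O)O[CH:3]=[C:6]1CCC1`, C3-C6 rises to a double bond that stands outside the ring, and C3 now bears one hydrogen and the ester oxygen. In `C[N:5](C)[OH:1]`, N5 is neutral and O1 now bears the former H3 as a hydroxyl group on nitrogen.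

Harmonic frequencies, geometries and energies all come from B3LYP-D3(BJ)/def2-SVP, gas phase; both barriers are heights above the reactant at its lowest located minimum; throughout this class one molecule passes through the saddle point.

No vibration is ever at rest; what all of them keep at absolute zero is the zero-point energy, and its change enters the barrier.

The correction of -4.7 kcal/mol carries this step's electronic barrier, 23.6 kcal/mol, to the barrier with zero-point energy, 18.9 kcal/mol.

A median correction of -4.3 kcal/mol comes from 86 counted steps of the class; the range -4.8 kcal/mol to -3.6 kcal/mol covers four of five; the step told here lies inside that range.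

An estimate for a further step of the class: its electronic barrier with 4.3 kcal/mol taken off, give or take 0.7 kcal/mol; at least four counted steps in five bear that out.

What the median correction gives here, 19.3 kcal/mol, misses the computed 18.9 kcal/mol by 0.4 kcal/mol: inside the margin. B3LYP-D3(BJ)/def2-SVP puts this step's electronic barrier too low: on the same geometries ωB97M-V/def2-TZVP gives 31.2 kcal/mol.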